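The bonds to be made and broken can be read off `CCOC(=O)[C@H:8]([CH:7]=[CH2:1])[O:6][C:3]#[N:5]>>CCOC(=O)/[CH:8]=[CH:7]/[CH2:1][N:5]=[C:3]=[O:6]`: N5-C1 has to form and O6-C8 has to break. As drawn, from left to right, this step is a [3,3]-sigmatropic rearrangement of an allylic cyanate or thiocyanate to an isocyanate or isothiocyanate.

The reactant, `[CH2:1]=[CH:7][C@H:8]([O:6][C:3]#[N:5])C(=O)OCC`, is one open-chain molecule, and the product, `CCOC(=O)/[CH:8]=[CH:7]/[CH2:1][N:5]=[C:3]=[O:6]`, is an isomer of it: nothing joins, nothing leaves, and every hydrogen stays on its carbon. Neither structure carries a formal charge. In the reactant C8 is a stereocentre. It bears one hydrogen, the ethyl ester group, O6 and the vinyl group made up of C7 and C1. C7 carries one hydrogen, and C1 is a methylene end, doubly bonded to C7. O6 links C8 to C3 of the cyanate group, and C3 is triply bonded to N5, which stands at the end of that group. Read along the bonds, the reacting atoms make a chain of six: C1, C7, C8, O6, C3, N5. The two ends of this chain are the atoms that have to meet.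

Four other bonds change as drawn. C3-O6 rises to a double bond, and N5-C3 goes from triple to double. C8-C7 rises to a double bond, and C7-C1 drops to a single bond. At the saddle point the six reacting atoms form a ring, and the ester carbonyl group is s-cis to the forming C8-C7 double bond.

New in the product is the isocyanate group, held on C1 through N5. C8 now bears the ester group and its hydrogen on a double bond drawn trans, and the stereocentre is gone.

Electronic energies in the gas phase, barriers from the reactant at its lowest located minimum; both levels on geometries from B3LYP-D3(BJ)/def2-SVP. -2.1 kcal/mol: by so much this step's barrier moves from M06-2X/def2-TZVP, 19.5 kcal/mol, to ωB97M-V/def2-TZVP, 17.4 kcal/mol. In its class, 165 steps computed alike, the same change comes to -2.2 kcal/mol in the median and to between -2.8 kcal/mol and -1.1 kcal/mol in eight of ten: this step lies inside that span. Add the class's median to a barrier at M06-2X/def2-TZVP: in eight of ten or more of these steps the sum lay within 1.1 kcal/mol of the barrier at ωB97M-V/def2-TZVP; on a next step of the class allow for as much. For this step too the sum came within the allowance: 17.3 kcal/mol, 0.1 kcal/mol from its barrier at ωB97M-V/def2-TZVP.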